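`[BH3-:8][NH3+:5].CC(=O)N(C)C[C:9](C)=[O:4]`

The bonds to make and break run between the named atoms H5, O4, H8, C9, N5 and B8 of `[BH3-:8][NH3+:5].CC(=O)N(C)C[C:9](C)=[O:4]>>[BH2:8][NH2:5].CC(=O)N(C)C[C@H:9](C)[OH:4]`. As drawn, from left to right, this step is a transfer of two hydrogens from an amine borane to a carbonyl group. On the left stands the amine borane `[BH3-:8][NH3+:5]`, with a formal negative charge on B8 and a formal positive charge on N5. Its partner `C[C:9](=[O:4])CN(C)C(C)=O` is a ketone that also holds an amide group, and its carbonyl group is the C9-O4 double bond. The amide nitrogen stands one methylene group away from C9. H8 starts on B8 and H5 starts on N5, and these two atoms are bonded to each other. B8-H8 breaks and H8-C9 forms, which puts H8 on the carbonyl carbon. H5-N5 breaks and H5-O4 forms, which puts H5 on the carbonyl oxygen. C9-O4 drops to a single bond. On the right, `[BH2:8][NH2:5]` is drawn with neutral B8 and N5. In the alcohol `CC(=O)N(C)C[C@H:9](C)[OH:4]`, C9 is a stereocentre, drawn in one configuration. The level is B3LYP-D3(BJ)/def2-SVP in the gas phase, for geometries and harmonic frequencies too; each reaction energy is the difference between the separate, relaxed molecules of the two sides: what the product side has, less what the reactant side has; throughout this class two molecules become two others; each species counts as an ideal gas at 1 atm, 298.15 K. This step has an electronic reaction energy of -20.9 kcal/mol; in free energy it stands at -18.3 kcal/mol: a correction of +2.6 kcal/mol. By itself the entropy term is +1.1 kcal/mol: no molecule is gained or lost, so little free motion is traded for vibration or back; the remaining +1.5 kcal/mol of the correction comes from zero-point energy and thermal enthalpy. Across all classes, over 2,071 computed steps in which two molecules become two others (none larger than 23 non-hydrogen atoms), the middle one of the corrections is +1.9 kcal/mol; four in five stay between +0.1 kcal/mol and +3.7 kcal/mol; where no class is known, add 1.9 kcal/mol to the electronic reaction energy and keep a margin of 1.8 kcal/mol. A step run backwards has the opposite correction, though, so that estimate holds only for steps like those counted. In this class by itself 296 steps are counted: a median correction of +2.2 kcal/mol, with four in five from +1.1 kcal/mol to +2.9 kcal/mol; this step lies inside that range. The finer rule puts the reaction energy in free energy of a further step of the class at its electronic reaction energy plus 2.2 kcal/mol, margin 1.1 kcal/mol (how far that range reaches from its median); the two margins come from how far the corrections scatter; the error of the level itself is in neither. Worked on this step, the rule by the count of molecules gives -19.0 kcal/mol; computed: -18.3 kcal/mol; 0.7 kcal/mol apart, inside the count's margin of 1.8 kcal/mol. With the class's median instead, -20.9 kcal/mol plus 2.2 kcal/mol makes -18.7 kcal/mol, 0.4 kcal/mol away from the computed -18.3 kcal/mol, inside the class's margin of 1.1 kcal/mol; the nearer estimate is the class's.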